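How far apart do two kinds of calculation place the barrier of one step, where does that step stand among its class, and what is to be allowed for on a next step of that class? As drawn in `C/C=[C:9](C)\[N:3]=[C:6](\C)[NH:4]O>>C[C:6]#[N:3].C/C=[C:9](/C)[NH:4]O`, C6 bears a methyl group, N4 bears a hydrogen and a hydroxyl group, and C9 bears a methyl group and a double bond to a carbon carrying a hydrogen and a further methyl group. The class of this step gathers steps that start from one molecule, drawn from a public data set and recomputed alike, in each of which, as here, a carbon-nitrogen bond forms, two carbon-nitrogen bonds break and a carbon-nitrogen double bond becomes a triple bond. The sorting looks at the changing bonds and at which of them share an atom, at nothing beyond in the molecule; the members hold up to 9 non-hydrogen atoms. The reactant is one open-chain molecule in which N3 stands between two carbons, with a double bond to C6 and a single bond to the alkene carbon C9. N4 is joined to C6 by a single bond. In the step, N4-C9 forms and N4-C6 breaks; C9-N3 breaks as well, and C6-N3 rises to a triple bond. At the saddle point the reacting atoms N3, C6, N4 and C9 form a ring of four atoms. One product is acetonitrile, `C[C:6]#[N:3]`, new in its triple bond between C6 and N3. The other, `C/C=[C:9](/C)[NH:4]O`, is new in its bond N4-C9: the alkene carbon C9 now bears N4 where it bore N3. Geometries from B3LYP-D3(BJ)/def2-SVP; on them electronic energies in the gas phase, barriers from the minimum at the reactant end of the path. The barrier of this step: 80.3 kcal/mol at B3LYP-D3(BJ)/def2-SVP; 80.0 kcal/mol at ωB97M-V/def2-TZVP; the move, -0.3 kcal/mol. The 36 steps of its class computed alike show -2.5 kcal/mol in the median for that change, eight of ten between -4.3 kcal/mol and +1.8 kcal/mol: this step lies inside that span. The class's median move, -2.5 kcal/mol, is smaller than the allowance: on a next step of this class computed alike it is the allowance that counts: 4.3 kcal/mol around the barrier at B3LYP-D3(BJ)/def2-SVP with the median added, as in eight of ten or more of these steps. For this step the sum of 80.3 kcal/mol and the median is 77.8 kcal/mol; the barrier at ωB97M-V/def2-TZVP is 80.0 kcal/mol, 2.2 kcal/mol away, within the allowance; without the median the distance is 0.3 kcal/mol; here the barrier at B3LYP-D3(BJ)/def2-SVP taken as it is lies nearer than the sum. The 36 steps counted include this step.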